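Question: for the ring closure `C/[C:3](C[CH:1]=[C:7]=O)=[CH:9]\N>>C[C@@:3]12C[C@@H:1]1[C:7](=O)[C@H:9]2N`, say which bonds change, where the transition state lies on the path, how high it is, and in which order the two new bonds are made.

Answer. The reactant `C/[C:3](=[CH:9]\N)C[CH:1]=[C:7]=O` is an open chain. C1 and C7 are joined by a double bond, and C7 in turn carries a doubly bonded oxygen, so that C7 is the middle atom of a cumulated unit at one end of the chain. C1 bears one hydrogen and is linked through a methylene group to C3. C3 carries a methyl group and is doubly bonded to C9, and C9 bears one hydrogen and the amino group. In the product `C[C@@:3]12C[C@@H:1]1[C:7](=O)[C@H:9]2N` all four labelled carbons are ring atoms. C3-C1 forms, and with the methylene carbon it closes a three-membered ring. C9-C7 forms, and with C3 and C1 it closes a four-membered ring that holds the carbonyl group at C7 and the amino group at C9. The two rings share the C3-C1 edge. C3-C9 drops to a single bond. C1-C7 drops to a single bond. The four reacting atoms make up a ring of four in the transition state.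

Three things are open. Where on the path does the transition state lie? How high is it? Are the two new bonds made side by side or one after the other?

Two conventions are needed for what comes next: bond orders are Wiberg bond orders in the IAO basis, and barriers are counted from the minimum at the reactant end of the path; unless something else is named they are given in electronic energy, in the gas phase, at B3LYP-D3(BJ)/def2-SVP.

The place to start is the reactant end, with a look at the two carbon-carbon gaps that have to close. The calculation gives that at 1% of the stretch of the path in which the bonds change the electronic energy at B3LYP-D3(BJ)/def2-SVP in the gas phase is 13.7 kcal/mol above the minimum at the reactant end of the path, with C3-C1 at 2.33 Å (bond order 0.02), C9-C7 at 2.40 Å (0.09).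

Next comes the top of the profile. According to the calculation, the transition state lies at 48% of the stretch of the path in which the bonds change. The climb comes out as a barrier of 26.4 kcal/mol in electronic energy above the minimum at the reactant end of the path at B3LYP-D3(BJ)/def2-SVP in the gas phase. A second treatment of the same geometries gives a barrier of 27.4 kcal/mol in electronic energy above the minimum at the reactant end of the path at ωB97M-V/def2-TZVP//B3LYP-D3(BJ)/def2-SVP in the gas phase.

Beyond the top, the same two gaps are the thing to watch, now on the product side. The calculation gives that at 75% of the stretch of the path in which the bonds change the electronic energy at B3LYP-D3(BJ)/def2-SVP in the gas phase is 20.1 kcal/mol above the minimum at the reactant end of the path, with C3-C1 at 1.93 Å (bond order 0.57), C9-C7 at 1.58 Å (0.86).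

What remains is the sequence of the two new bonds, and here the calculation finds that along the path C3-C1 lags behind C9-C7.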